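Exam question: in `C[C:7](=[CH2:3])[CH2:6][S@@:1](C)=[N:9]C(=O)c1ccccc1>>C[C:7]([CH2:3][N:9](C(=O)c1ccccc1)[S:1]C)=[CH2:6]`, which bonds change between which atoms, and what does the calculation give for the barrier of this step?

Sulfur S1 carries a methyl group and the methylene carbon C6, and it is drawn with a double bond to nitrogen N9 and as a stereocentre. N9 carries a benzoyl group: the carbonyl carbon is bonded directly to the nitrogen, and the phenyl ring stands on that carbonyl carbon. Next to C6 lies C7, which bears a methyl group and is drawn with a double bond to the terminal methylene carbon C3. Neither S1 nor N9 carries a formal charge as drawn.

The step drawn here, read from left to right, is a [2,3] rearrangement of an allyl sulfilimine to an N-allyl sulfenamide.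

One bond forms and one breaks: C3-N9 forms, and C6-S1 breaks. Within the allyl unit of C3, C7 and C6, C3-C7 drops to a single bond and C7-C6 rises to a double bond. The bond between sulfur and nitrogen is drawn double in the reactant and single in the product.

In the product, N9 bears the benzoyl group, S1 and C3, and is the nitrogen of a tertiary amide. S1 is now a divalent sulfur, bonded to N9 and its methyl group, and C6 is the new terminal methylene carbon.

Counted from the reactant at its lowest located minimum: electronic energies, gas phase, geometries from B3LYP-D3(BJ)/def2-SVP throughout.

+11.0 kcal/mol: by so much this step's barrier moves from B3LYP-D3(BJ)/def2-SVP, 17.2 kcal/mol, to ωB97M-V/def2-TZVP, 28.2 kcal/mol.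

Its class, 70 steps computed alike, has a median of +10.6 kcal/mol for that change, with eight of ten from +9.0 kcal/mol to +12.0 kcal/mol: this step lies inside that span.

Take what B3LYP-D3(BJ)/def2-SVP gives for the barrier of a next step computed alike, add the class's median, and the result estimates the ωB97M-V/def2-TZVP barrier within an allowance of 1.6 kcal/mol: of the steps counted, eight of ten or more bear that out.

Before anything is added, this step's two barriers stand 11.0 kcal/mol apart; the sum comes to 27.8 kcal/mol with the median, 0.4 kcal/mol away: within the allowance.

This step is itself among the 70 steps counted.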